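What changes in this step, atom by atom?

Start from the drawing, with the groups at the reacting atoms: `C[C:4]#[N+:8][CH2-:9].C[C@@H](Br)[CH:3]=[O:2]>>C[C@@H](Br)[C@H:3]1[C:4](C)=[N:8][CH2:9][O:2]1`. The step drawn here, read from left to right, is a 1,3-dipolar cycloaddition of a nitrile ylide to a carbonyl group. In the ylide, C4 carries a methyl group and is triple-bonded to N8, which bears the formal positive charge. N8 also carries the methylene end C9, which bears the formal negative charge. The other molecule is an aldehyde: its carbonyl carbon C3 carries a hydrogen and is double-bonded to O2. Next to C3 stands a carbon bearing a bromine, a methyl group and a hydrogen. New on the product side are the bonds C4-C3 and C9-O2. C3-O2 drops to a single bond. The carbon-nitrogen triple bond of the ylide is gone, and a carbon-nitrogen double bond stands in its place. The product is a neutral five-membered ring containing one oxygen and one nitrogen. In that ring, C3 is a stereocentre.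

The comparison is of electronic energies in the gas phase; a reaction energy is the difference between the separate, relaxed molecules of the two sides; the geometries come from B3LYP-D3(BJ)/def2-SVP and stay the same at both levels. From B3LYP-D3(BJ)/def2-SVP to B3LYP-D3(BJ)/def2-TZVP this step's reaction energy goes from -59.2 kcal/mol to -54.8 kcal/mol: the reaction energy shifts by +4.4 kcal/mol. Over 51 counted steps of this class, shifts run from +3.8 kcal/mol to +7.0 kcal/mol in eight cases of ten, with a median of +4.8 kcal/mol; among those counted, this step lies inside that span. As to a further step of the class, add 4.8 kcal/mol to its reaction energy at B3LYP-D3(BJ)/def2-SVP to estimate the one at B3LYP-D3(BJ)/def2-TZVP, usually to within 2.2 kcal/mol, that span's farthest reach from its median; what the margin covers is the shift's spread among the counted steps, not the error of either level. For this step the rule yields -59.2 kcal/mol plus 4.8 kcal/mol, that is -54.4 kcal/mol; at B3LYP-D3(BJ)/def2-TZVP the calculation gives -54.8 kcal/mol, a gap of 0.4 kcal/mol, inside the margin.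

How often such an estimate holds was counted on some computed cases of the class; for further cases it may hold less often.

With the geometries unchanged, a better level, ωB97M-V/def2-TZVP, gives this step a reaction energy of -65.8 kcal/mol.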